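In `CC(C)[N-:7]/[N+:5](C)=[N:2]/C.C[CH:1]=[CH2:8]>>CC(C)[N:7]1[N:5](C)[N:2](C)[CH2:8][C@@H:1]1C`, N7 carries an isopropyl group and a formal negative charge. The middle nitrogen N5 carries a methyl group and a formal positive charge, and N2 carries a methyl group and is drawn double to N5. On the other partner, C1 bears a methyl group and C8 is a methylene end.

As drawn, from left to right, this step is a 1,3-dipolar cycloaddition of an azimine to an alkene.

Which bonds change? N2-C8 and N7-C1 are the new bonds. N2-N5 drops to a single bond, and C8-C1 drops to a single bond. The product is a ring of five atoms, three nitrogens and two carbons. The saddle point studied is the endo one.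

How high should the barrier be? The forecaster reasoned that the alkene offers no strongly matched donor-acceptor pairing to pull the barrier down. It argued that the azimine should be intrinsically reactive, with weak nitrogen-nitrogen pi bonding and considerable charge separation. The forecaster expected a mild added cost from the isopropyl group on N7 and the methyl group on N2.

How far down should the step lead? The forecaster reasoned that strong new carbon-nitrogen bonds should outweigh the lost carbon-carbon pi bond and a weak nitrogen-nitrogen pi bond. It thought that quenching the formal charges should help as well. The forecaster expected some tempering from lone-pair repulsion among three adjacent nitrogen atoms and from the lost delocalization of the dipole.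

What is the barrier in the calculation? Unless something else is named, barriers are counted from the separated molecules and given in electronic energy, in the gas phase, at ωB97M-V/def2-TZVP//B3LYP-D3(BJ)/def2-SVP. The calculation gives a barrier of 18.7 kcal/mol in electronic energy above the separated molecules at ωB97M-V/def2-TZVP//B3LYP-D3(BJ)/def2-SVP in the gas phase. The blind forecast of 17.0 kcal/mol for the barrier in electronic energy above the separated molecules at ωB97M-V/def2-TZVP//B3LYP-D3(BJ)/def2-SVP in the gas phase turned out 1.7 kcal/mol too low, which counts as a hit.

What happens when the method changes and the geometries stay? The barrier in electronic energy above the separated molecules in the gas phase, always with the saddle point and the minima on both sides as optimised at B3LYP-D3(BJ)/def2-SVP, comes to 14.1 kcal/mol at B3LYP-D3(BJ)/def2-SVP, 23.6 kcal/mol at B3LYP/6-31G(d), 13.6 kcal/mol at B3LYP-D3(BJ)/6-31G(d), 18.8 kcal/mol at B3LYP-D3(BJ)/def2-TZVP and 18.7 kcal/mol at ωB97M-V/def2-TZVP. Each value can be read against the level of the geometry itself. With B3LYP-D3(BJ)/def2-SVP as the reference, B3LYP/6-31G(d)//B3LYP-D3(BJ)/def2-SVP gives a barrier, counted from the separated molecules, that is 9.5 kcal/mol higher, in electronic energy in the gas phase. Next, with B3LYP-D3(BJ)/def2-SVP as the reference, B3LYP-D3(BJ)/6-31G(d)//B3LYP-D3(BJ)/def2-SVP moves the barrier, counted from the separated molecules, by no more than 0.5 kcal/mol, in electronic energy in the gas phase: the two values count as about the same. Finally, with B3LYP-D3(BJ)/def2-SVP as the reference, B3LYP-D3(BJ)/def2-TZVP//B3LYP-D3(BJ)/def2-SVP gives a barrier, counted from the separated molecules, that is 4.7 kcal/mol higher, in electronic energy in the gas phase.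

What does a surrounding medium do to the climb? At B3LYP-D3(BJ)/def2-SVP, in electronic energy, a conductor-like polarizable continuum model of acetonitrile in place of the gas phase raises the barrier, counted from the separated molecules, by 2.6 kcal/mol. Beside it, at B3LYP-D3(BJ)/def2-SVP, in electronic energy, the SMD (solvation model based on density) continuum model of acetonitrile in place of the gas phase raises the barrier, counted from the separated molecules, by 2.0 kcal/mol. For the second medium, at B3LYP-D3(BJ)/def2-SVP, in electronic energy, a conductor-like polarizable continuum model of toluene in place of the gas phase raises the barrier, counted from the separated molecules, by 1.5 kcal/mol. With the other model, at B3LYP-D3(BJ)/def2-SVP, in electronic energy, the SMD (solvation model based on density) continuum model of toluene in place of the gas phase moves the barrier, counted from the separated molecules, by 0.8 kcal/mol: the two values count as about the same.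

Where does the step lead? The path ends with a reaction energy of -28.3 kcal/mol in electronic energy between the minima at the two ends of the path at ωB97M-V/def2-TZVP//B3LYP-D3(BJ)/def2-SVP in the gas phase. The geometry's own level yields a reaction energy of -22.9 kcal/mol in electronic energy between the minima at the two ends of the path at B3LYP-D3(BJ)/def2-SVP in the gas phase. The two sides show a reaction energy of -36.6 kcal/mol in electronic energy between the separate, relaxed molecules of the two sides at ωB97M-V/def2-TZVP//B3LYP-D3(BJ)/def2-SVP in the gas phase. The blind forecast of -38.0 kcal/mol for the reaction energy in electronic energy between the separate, relaxed molecules of the two sides at ωB97M-V/def2-TZVP//B3LYP-D3(BJ)/def2-SVP in the gas phase turned out 1.4 kcal/mol too low, which counts as a hit.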